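The bromo member: `Br[C:8]([CH:4]=[CH2:1])=[CH2:2].O=[N+]([O-])[C:5]#[C:9]C(F)(F)F>>O=[N+]([O-])[C:5]1=[C:9](C(F)(F)F)[CH2:1][CH:4]=[C:8](Br)[CH2:2]1`

The methyl member: `C[C:8]([CH:4]=[CH2:1])=[CH2:2].O=[N+]([O-])[C:5]#[C:9]C(F)(F)F>>C[C:8]1=[CH:4][CH2:1][C:9](C(F)(F)F)=[C:5]([N+](=O)[O-])[CH2:2]1`

Each of the two reactions drawn here, read from left to right, is a Diels-Alder reaction with an alkyne as the dienophile.

What stays the same in both reactions is the alkyne and the way it is joined to the diene. The alkyne carries a nitro group on C5 and a trifluoromethyl group on C9, with the triple bond C5-C9 between them. The other partner is a four-carbon diene, its chain running C1, C4, C8, C2, with double bonds C1-C4 and C8-C2. Two new carbon-carbon bonds form: C1-C9 and C2-C5. C1 goes to the carbon with the trifluoromethyl group, and C2 to the carbon with the nitro group. No bond breaks outright. C1-C4 and C8-C2 each drop to a single bond, C4-C8 rises to a double bond, and C5-C9 goes from triple to double. The one change is the group on C8: a bromine atom in the bromo member, a methyl group in the methyl member. C8 is an inner carbon of the diene. It forms no new bond itself, but it is directly bonded to C2, which does. Each product is a six-membered carbon ring, running C1, C4, C8, C2, C5, C9, with double bonds C4-C8 and C5-C9 and methylene groups at C1 and C2.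

Both media use one set of geometries, optimised in the gas phase; every barrier below is an electronic energy at B3LYP-D3(BJ)/def2-SVP; at 1.0 kcal/mol or less a gap counts as too close to call; for either member a barrier is the height above the separated molecules.

The bromo member's barrier stands at 4.5 kcal/mol and the methyl member's at 2.8 kcal/mol in the gas phase; between the two lies a gap of 1.7 kcal/mol, the methyl member being the lower.

In a conductor-like polarizable continuum model of toluene one finds a barrier of 4.1 kcal/mol for the bromo member and of 2.2 kcal/mol for the methyl member; the methyl member's is the lower by 1.9 kcal/mol.

The bromo member's barrier moves by -0.4 kcal/mol from the gas phase to the conductor-like model of toluene, the methyl member's by -0.6 kcal/mol; with its sign, as the methyl member's barrier less the bromo member's, the gap reads -1.7 kcal/mol and then -1.9 kcal/mol: a move of 0.2 kcal/mol.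

Taking the counted pairs of the class together, 210 pairs of 233 reactions, barriers move by 0.3 kcal/mol in the median, gaps by 0.2 kcal/mol, each taken without its sign; in eight of ten pairs the gap moves by 0.5 kcal/mol at most; where the gap is called in the gas phase, in 135 pairs, the order holds in the conductor-like model of toluene in 126, turns in none and is too close to call in 9; the class's count takes in this pair too.

With a further pair of the class in view, the gap in the gas phase stands for the gap in the conductor-like model of toluene, give or take 0.5 kcal/mol in eight cases of ten; a barrier by itself moves by 0.3 kcal/mol in the median, more than a gap (0.2 kcal/mol) but less than twice as far; these numbers leave aside how near the continuum model comes to the truth.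

With 0.2 kcal/mol, the move of this pair's gap lies within the allowance of 0.5 kcal/mol; the pair's order holds: the methyl member has the lower barrier in the gas phase and in the conductor-like model of toluene.

How often such an estimate holds was counted on some computed cases of the class; for further cases it may hold less often.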